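`Br[C:3]#[N+:6][O-:7].FC(F)(F)[N:4]=[CH2:5]`

Five reacting atoms, C3, N6 and O7 of one molecule and N4 and C5 of the other, make up the ring in which the bonds change at the saddle point of `Br[C:3]#[N+:6][O-:7].FC(F)(F)[N:4]=[CH2:5]>>FC(F)(F)[N:4]1[C:3](Br)=[N:6][O:7][CH2:5]1`. As drawn, from left to right, this step is a 1,3-dipolar cycloaddition of a nitrile oxide to an imine. The nitrile oxide `[O-:7][N+:6]#[C:3]Br` is drawn as an open chain of bromine, C3, N6 and O7. C3 carries the bromine and is joined to N6 by a triple bond, and N6 is joined to O7 by a single bond. N6 carries a formal positive charge and O7 a formal negative charge, and neither of these two atoms bears a substituent. The imine `[CH2:5]=[N:4]C(F)(F)F` has a double bond between N4 and C5. N4 carries the trifluoromethyl group, with its three fluorines on a carbon that stays outside the reacting atoms. C5 is a methylene end with two hydrogens. Two bonds form between the molecules: C3-N4 forms, and O7-C5 forms. The link between C3 and N6 is a triple bond in the nitrile oxide and a double bond in the product. N4-C5 drops to a single bond. A single bond joins N6 and O7 on both sides of the drawn reaction. The product `FC(F)(F)[N:4]1[CH2:5][O:7][N:6]=[C:3]1Br` is an uncharged five-membered ring, in which N4, C3, N6, O7 and C5 stand in that order. In this ring C3 bears the bromine and a double bond to N6, N4 bears the trifluoromethyl group and single bonds to C3 and C5, and C5 keeps its two hydrogens between N4 and O7. Counted from the separated molecules; in this class two molecules meet at the saddle point; all at B3LYP-D3(BJ)/def2-SVP in the gas phase, the geometries and harmonic frequencies too. Zero-point energy is what a molecule's vibrations keep at absolute zero; a barrier takes in its change from starting point to saddle point. 5.3 kcal/mol in electronic energy, 6.0 kcal/mol with zero-point energy: a correction of +0.7 kcal/mol. Over 57 counted reactions of the class: a median of +0.8 kcal/mol, +0.5 kcal/mol to +1.4 kcal/mol for four in five. Adding 0.8 kcal/mol to the electronic barrier of each of these reactions gave the one with zero-point energy to within 0.6 kcal/mol in at least four cases in five: the margin to keep. For this reaction the sum is 6.1 kcal/mol, the computed barrier 6.0 kcal/mol: a gap of 0.1 kcal/mol, inside the margin.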